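`CC(=O)[N-:2]/[N+:8](C)=[N:6]/C.C[C:3]([N+](=O)[O-])=[CH2:5]`

An acetyl group sits on N2 of the nitrogen chain `CC(=O)[N-:2]/[N+:8](C)=[N:6]/C`, a methyl group sits on each of N8 and N6, and the formal charges are negative on N2 and positive on N8. The alkene `C[C:3]([N+](=O)[O-])=[CH2:5]` carries a nitro group and a methyl group on C3, and its other end, C5, is a methylene carbon. The product as drawn is `CC(=O)[N:2]1[N:8](C)[N:6](C)[CH2:5][C@@:3]1(C)[N+](=O)[O-]`. The step drawn here, read from left to right, is a 1,3-dipolar cycloaddition of an azimine to an alkene. On the product side two new bonds stand between the partners: N6-C5 and N2-C3. The three nitrogen atoms of the chain and the two alkene carbons make up a saturated five-membered ring. The N6-N8 double bond of the chain drops to a single bond, and the C5-C3 double bond of the alkene drops to a single bond. The formal charges on N2 and N8 are absent from the product. N2 has three neighbours there: the acetyl carbon, N8 and C3. C5 is a ring methylene bonded to N6 and C3. C3 has four neighbours, namely N2, C5, the methyl carbon and the nitro nitrogen, and the drawing gives it a defined configuration. By reaction energy is meant the difference between the separate, relaxed molecules of the two sides; the geometries come from B3LYP-D3(BJ)/def2-SVP and stay the same at both levels; all energies are electronic energies in the gas phase. This step's reaction energy reads -37.9 kcal/mol at B3LYP/def2-SVP and -48.9 kcal/mol at B3LYP-D3(BJ)/def2-SVP: the reaction energy shifts by -11.0 kcal/mol. For this class (232 counted steps), the median shift is -9.4 kcal/mol and eight of ten fall between -10.9 kcal/mol and -7.8 kcal/mol; this step, one of those counted, lies under that span. For a further step in this class, the reaction energy at B3LYP-D3(BJ)/def2-SVP is estimated as the one at B3LYP/def2-SVP less 9.4 kcal/mol, give or take 1.6 kcal/mol, as far as that span reaches from the median; that margin is on the change of level alone. Worked on this step, -37.9 kcal/mol less 9.4 kcal/mol makes -47.3 kcal/mol, where B3LYP-D3(BJ)/def2-SVP gives -48.9 kcal/mol; the difference, 1.6 kcal/mol, is inside the margin; since the margin is the span's longer side, a step beyond the end nearer the median can still lie inside it.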